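`C[N-:2][N+:6]#[C:1]C(F)(F)F.CCO[CH:8]=[C:9](C)C`

Five atoms make up the ring in which the bonds change: C1, N6, N2, C8 and C9. The reaction as drawn is `C[N-:2][N+:6]#[C:1]C(F)(F)F.CCO[CH:8]=[C:9](C)C>>CCO[C@@H:8]1[N:2](C)[N:6]=[C:1](C(F)(F)F)[C:9]1(C)C`. The step drawn here, read from left to right, is a 1,3-dipolar cycloaddition of a nitrile imine to an alkene. Three of the ring atoms, N2, N6 and C1, come from one partner, and C8 and C9 come from the other. In `C[N-:2][N+:6]#[C:1]C(F)(F)F` the chain runs from N2, which carries a methyl group and the formal negative charge, through N6, which carries the formal positive charge, to C1, which is joined to N6 by a triple bond and bears the trifluoromethyl group. In `CCO[CH:8]=[C:9](C)C` a double bond links C8 and C9. C8 carries the ethoxy group and one hydrogen, and C9 carries two methyl groups.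

Two bonds form, C1-C9 and N2-C8, and each joins an end of one partner to an end of the other. C9-C8 drops to a single bond. C1-N6 is drawn as a triple bond on the left of the reaction and as a double bond on the right. N2-N6 is drawn as a single bond on both sides. The drawn product `CCO[C@@H:8]1[N:2](C)[N:6]=[C:1](C(F)(F)F)[C:9]1(C)C` has a ring of five members and carries no formal charges. Its ring double bond lies between C1 and N6.

The drawing leaves the course of these changes open. To follow the path in energy, a convention is needed: unless the sentence names something else, read every energy as electronic energy at B3LYP-D3(BJ)/def2-SVP in the gas phase and every barrier as measured from the complex of the two partners. For the changing bonds, bond orders are Wiberg bond orders in the IAO basis.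

Where does the transition state lie? The transition state lies at 21% of the stretch of the path in which the bonds change. The atoms to look at there are C1 and C9, and N2 and C8. The point at 21% of the stretch of the path in which the bonds change has an electronic energy at B3LYP-D3(BJ)/def2-SVP in the gas phase of 8.8 kcal/mol above the complex of the two partners, with 2.29 Å for C1-C9 (bond order 0.26), 2.71 Å for N2-C8 (0.12). In the calculation, the climb to this saddle point comes to an 8.8 kcal/mol barrier at B3LYP-D3(BJ)/def2-SVP in the gas phase, in electronic energy, above the complex of the two partners. Beside it stands a 12.9 kcal/mol barrier at ωB97M-V/def2-TZVP//B3LYP-D3(BJ)/def2-SVP in the gas phase, in electronic energy, above the complex of the two partners.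

How far has the pair of forming bonds come at the transition state? The two forming bonds have made 20% of their change in bond order at the transition state, on average: by that measure (under 40% early, over 60% late) it is early; where it lies on the way, in per cent of the stretch, is another measure.

Do C1-C9 and N2-C8 change together or one after the other? Along the path C1-C9 changes before N2-C8. C1-C9 reaches half of its change at 33% of the stretch of the path in which the bonds change, and N2-C8 reaches half of its change at 64% of that stretch. The path has a single stage.

Next in view are C1-C9 and N2-C8 once again. The point at 99% of the stretch of the path in which the bonds change has an electronic energy at B3LYP-D3(BJ)/def2-SVP in the gas phase of 42.7 kcal/mol below the complex of the two partners, with 1.52 Å for C1-C9 (bond order 0.96), 1.64 Å for N2-C8 (0.86). From the point at 99% of that stretch the energy has 16.9 kcal/mol yet to fall to the minimum at the product end of the path. The calculation gives a reaction energy of -59.6 kcal/mol at B3LYP-D3(BJ)/def2-SVP in the gas phase, in electronic energy, between the minima at the two ends of the path.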